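Let us start with what sits on the atoms we care about. On the left of the board we draw `[CH:3]#[N+:4][NH-:6]`: a chain of three atoms in which C3 carries a single hydrogen, N4 in the middle carries the formal positive charge, and N6 carries a hydrogen and the formal negative charge. Beside it we draw `CC(C)(C)[CH:8]=[C:2](C)C`. Its double bond joins C2 and C8. C2 bears two methyl groups, and C8 bears one hydrogen and a tert-butyl group. So each end of the chain has a choice of two carbons.

That gives us two ways to join the molecules, and we name each one by where the carbon with the two methyl groups ends up. One is the methyl-bearing carbon at carbon path, `[CH:3]#[N+:4][NH-:6].CC(C)(C)[CH:8]=[C:2](C)C>>CC(C)(C)[C@H:8]1[NH:6][N:4]=[CH:3][C:2]1(C)C`. Here C3-C2 forms and N6-C8 forms, which puts the tert-butyl carbon on N6. The other is the methyl-bearing carbon at nitrogen path, `[CH:3]#[N+:4][NH-:6].CC(C)(C)[CH:8]=[C:2](C)C>>CC(C)(C)[C@@H:8]1[CH:3]=[N:4][NH:6][C:2]1(C)C`. Here C3-C8 forms and N6-C2 forms, which puts the tert-butyl carbon on C3. Two bonds form on each path. On either path C2-C8 drops to a single bond, and C3-N4, triple on the left, is drawn double on the right. The products are `CC(C)(C)[C@H]1NN=CC1(C)C` and `CC(C)(C)[C@@H]1C=NNC1(C)C`, each a ring of five atoms.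

What can be said from the drawing alone? A forecaster tried exactly that. The forecaster reasoned that the alkyl groups would push electron density toward C8. It reasoned that the filled orbital of the alkene would have its largest coefficient there, and that C3 would carry the largest coefficient on the chain. The forecaster thought that matching these coefficients would favour forming C3-C8. The forecaster argued that the nitrogen end would tolerate a doubly substituted carbon because the bond it forms would be longer. It reasoned, mistakenly, that C2 at N6 and C8 at the hydrogen-capped C3 would keep the tert-butyl group and the two methyl groups apart; in fact they sit on neighbouring carbons on either path. The forecaster expected that the methyl-bearing carbon at nitrogen path would have the lower barrier.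

Energies are given in electronic energy at ωB97M-V/def2-TZVP//B3LYP-D3(BJ)/def2-SVP in the gas phase and a barrier is counted from the separated molecules, unless something else is named. The blind forecast that the methyl-bearing carbon at nitrogen path would have the lower barrier does not hold: the barrier in electronic energy above the separated molecules at ωB97M-V/def2-TZVP//B3LYP-D3(BJ)/def2-SVP in the gas phase on the methyl-bearing carbon at carbon path, 10.7 kcal/mol, and that on the methyl-bearing carbon at nitrogen path, 10.0 kcal/mol, are about the same.

Now we walk each path to its saddle point, and we need one more convention for that. By bond order is meant the Wiberg bond order in the IAO basis, at B3LYP-D3(BJ)/def2-SVP.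

Take the path that pairs C3 with C2. The saddle point has lengths of 2.22 Å for C3-C2 and 2.54 Å for N6-C8 at the transition state of the methyl-bearing carbon at carbon path. C3-C2 stands at 29% of its change in bond order, and N6-C8 stands at 21% of its change in bond order.

Now the path that pairs C3 with C8. Its saddle point has lengths of 2.22 Å for C3-C8 and 2.53 Å for N6-C2 at the transition state of the methyl-bearing carbon at nitrogen path. C3-C8 stands at 30% of its change in bond order, and N6-C2 stands at 19% of its change in bond order.

Where do these saddle points stand on the way from the separate molecules to the ring? The transition state is early in both paths.

What do the two rings come to at the far end of each path? The reaction energy in electronic energy between the separate, relaxed molecules of the two sides at ωB97M-V/def2-TZVP//B3LYP-D3(BJ)/def2-SVP in the gas phase on the methyl-bearing carbon at carbon path, -67.7 kcal/mol, and that on the methyl-bearing carbon at nitrogen path, -68.4 kcal/mol, are about the same.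

Back to the two barriers, set side by side: the barrier in electronic energy above the separated molecules at ωB97M-V/def2-TZVP//B3LYP-D3(BJ)/def2-SVP in the gas phase of the methyl-bearing carbon at nitrogen path and that of the methyl-bearing carbon at carbon path lie 0.7 kcal/mol apart, which counts as about the same. With these two numbers on the board, the methyl-bearing carbon at nitrogen path and the methyl-bearing carbon at carbon path lie too close to name a winner.

The board also takes a second pair of barriers: the barrier in electronic energy above the separated molecules at B3LYP-D3(BJ)/def2-SVP in the gas phase on the methyl-bearing carbon at carbon path, 6.8 kcal/mol, and that on the methyl-bearing carbon at nitrogen path, 6.4 kcal/mol, are about the same.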